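What can we say about this barrier before anything is computed for this molecule? Let us put the two partners on the board and read them. One is `O[CH:9]=[O:3]`, where C9 is double-bonded to O3 and also bears a hydroxyl group. The other is `C/[CH:8]=[CH:5]\N`, where C8 bears a methyl group, C5 bears an amino group, and C5-C8 is drawn as a double bond. The product is `C[C@H:8]1[C@@H:9](O)[O:3][C@H:5]1N`, a ring of four atoms: C8, C9, O3 and C5.

We read the bond changes off the drawings. C8-C9 forms. C5-O3 forms. C5-C8 drops to a single bond, and C9-O3 drops to a single bond as well. So the four reacting atoms close on one another, and both partners end up in one molecule.

Now we look for relatives of this event. What do the members share?

What makes these reactions one class: C8-C9 and C5-O3 form, and C5-C8 and C9-O3 change their bond order; two reactant molecules; the RGD1 data set, computed anew at B3LYP-D3(BJ)/def2-SVP. Nothing else is shared by rule. The numbers of the class are counted over 40 of the reactions of this class from the RGD1 data set that we have computed anew, each with a path of our own that joins its two ends.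

Before we lean on such a card, we ask how close it comes when it is tried on its own members. For the energies we need a convention, and it goes in the corner of the board: energies are given in electronic energy at ωB97M-V/def2-TZVP//B3LYP-D3(BJ)/def2-SVP in the gas phase, unless something else is named, and a barrier is counted from the complex of the two partners. Tested in that way, the card shows a mean absolute error of 12.3 kcal/mol for the card's own estimate of the barrier in electronic energy (the median of the other members), each member left out in turn.

With that width in mind, where does the class sit? Our anchor is a median barrier of the class of 58.0 kcal/mol in electronic energy above the complex of the two partners. Toward the top of the spread we find a 90th-percentile barrier of the class of 71.6 kcal/mol. At the other end of the path, the card has a median reaction energy of the class of 8.9 kcal/mol in electronic energy.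

How does this carry over to our pair of partners? For this reaction, the class card's estimate of 58.7 kcal/mol for the barrier in electronic energy above the complex of the two partners at ωB97M-V/def2-TZVP//B3LYP-D3(BJ)/def2-SVP in the gas phase, made without this reaction, came out 19.0 kcal/mol too high. The number it is held against comes from the path of this reaction itself, for which the calculation finds a barrier of 39.7 kcal/mol in electronic energy above the complex of the two partners at ωB97M-V/def2-TZVP//B3LYP-D3(BJ)/def2-SVP in the gas phase. Between reactant complex and four-membered product we have a reaction energy of 5.7 kcal/mol in electronic energy between the minima at the two ends of the path at ωB97M-V/def2-TZVP//B3LYP-D3(BJ)/def2-SVP in the gas phase.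

That leaves the geometry of the saddle point, where the reacting atoms form a ring of four atoms. How long are the two new bonds there? On the side of the class we can write down a 90th-percentile C8-C9 length of 2.07 Å at the transition states of the class, and for the carbon-oxygen contact a median C5-O3 length of 2.13 Å beside a 10th-percentile C5-O3 length of 1.93 Å. Turning to our own case, the class card's estimate of 1.85 Å for C8-C9 at the transition state, made without this reaction, came out 0.13 Å too long. For the other bond, the class card's estimate of 2.12 Å for C5-O3 at the transition state, made without this reaction, came out 0.15 Å too short. The optimised saddle point itself has lengths of 1.72 Å for C8-C9 and 2.27 Å for C5-O3 at the transition state.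

Which of the two new bonds has come further along there? To speak of progress we fix the measure: bond orders are Wiberg bond orders in the IAO basis, at B3LYP-D3(BJ)/def2-SVP. By that measure, at the transition state, C5-O3 is less advanced than C8-C9. As for where on the path this point lies, the saddle point is central.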